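`C[N:6](C)CC1CC1.CO[CH2:1][Br:9]`

Let us start with what is drawn on the board. The nitrogen N6 carries two methyl groups and a cyclopropylmethyl group, which makes it a tertiary amine. The three-membered ring is joined to N6 through one methylene carbon. On the other partner, C1 is a methylene carbon with two neighbours besides its hydrogens: the oxygen of a methoxy group and Br9. We write the step as `C[N:6](C)CC1CC1.CO[CH2:1][Br:9]>>CO[CH2:1][N+:6](C)(C)CC1CC1.[Br-:9]`. The step drawn here, read from left to right, is a Menshutkin reaction (an amine with an alkyl halide). On the right-hand side we see a cationic nitrogen with four carbons on it, and a bromide ion. So N6-C1 forms and C1-Br9 breaks in the same step, and those are the two bonds we watch.

From the structures alone, one would expect several things. The forecaster reasoned that the lone pair on the oxygen would stabilise positive charge growing at C1 as C1-Br9 stretched. It concluded that C1-Br9 should therefore loosen before N6-C1 forms. The forecaster judged that the transition state should be central, since the breaking bond would be advanced and the charged product side would be stabilised by the medium. The forecaster inferred that the path should run in two stages through one transition state, since the two bonds would move at different moments. The forecaster expected a low barrier, since it reasoned that a carbon between oxygen and bromine would react readily with an amine.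

Now we walk the path from the reactant end. What follows is electronic energy at B3LYP-D3(BJ)/ma-def2-SVP (with p functions on hydrogen) in a conductor-like polarizable continuum model of acetonitrile wherever nothing else is named, with each barrier counted from the complex of the two partners; the geometries were optimised in that medium too. Bond orders are Wiberg bond orders in the IAO basis and charges are IAO charges. We put our finger on N6, C1 and Br9: at 1% of the stretch of the path in which the bonds change the electronic energy at B3LYP-D3(BJ)/ma-def2-SVP (with p functions on hydrogen) in a conductor-like polarizable continuum model of acetonitrile is 0.4 kcal/mol above the complex of the two partners, with N6-C1 at 2.80 Å (bond order 0.04), C1-Br9 at 2.19 Å (0.72).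

Where does the transition state lie? The transition state lies at 22% of the stretch of the path in which the bonds change. As for its place among the bond changes, the blind forecast that the transition state would be central does not hold: judged by how far the bond changes have come, the transition state is early.

How high is that saddle point? The calculation gives a barrier of 1.4 kcal/mol in electronic energy above the complex of the two partners at B3LYP-D3(BJ)/ma-def2-SVP (with p functions on hydrogen) in a conductor-like polarizable continuum model of acetonitrile. Beside it stands a barrier of 4.0 kcal/mol in electronic energy above the complex of the two partners at ωB97M-V/def2-TZVP//B3LYP-D3(BJ)/ma-def2-SVP (with p functions on hydrogen) in a conductor-like polarizable continuum model of acetonitrile. The blind forecast of 9.0 kcal/mol for the barrier in electronic energy above the complex of the two partners at B3LYP-D3(BJ)/ma-def2-SVP (with p functions on hydrogen) in a conductor-like polarizable continuum model of acetonitrile lies 7.6 kcal/mol over the calculated value.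

And do the two bonds change together or one after the other? The blind forecast that C1-Br9 would change before N6-C1 along the path holds: along the path C1-Br9 changes before N6-C1. At the transition state, C1-Br9 is further along than N6-C1. C1-Br9 reaches half of its change at 30% of the stretch of the path in which the bonds change, while N6-C1 reaches half of its change at 60% of that stretch.

What shape does the whole profile take? The blind forecast that the path would run in two stages does not hold: the path has a single stage.

We return to N6, C1 and Br9: at 96% of the stretch of the path in which the bonds change the electronic energy at B3LYP-D3(BJ)/ma-def2-SVP (with p functions on hydrogen) in a conductor-like polarizable continuum model of acetonitrile is 19.7 kcal/mol below the complex of the two partners, with N6-C1 at 1.66 Å (bond order 0.78), C1-Br9 at 3.18 Å (0.03). The point at 96% of that stretch is not the path's end: its energy stands 6.6 kcal/mol above the minimum at the product end of the path. The whole step has a -26.3 kcal/mol reaction energy in electronic energy between the minima at the two ends of the path at B3LYP-D3(BJ)/ma-def2-SVP (with p functions on hydrogen) in a conductor-like polarizable continuum model of acetonitrile.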